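`FC(F)[C:7]#[N+:6][S-:3].C/[N:1]=[CH:2]/CC(F)(F)F>>C[N:1]1[C:7](C(F)F)=[N:6][S:3][C@@H:2]1CC(F)(F)F`

`FC(F)[C:7]#[N+:6][S-:3].C/[N:1]=[CH:2]/CC(F)F>>C[N:1]1[C:7](C(F)F)=[N:6][S:3][C@@H:2]1CC(F)F`

Taken from left to right as drawn, the one reaction is a 1,3-dipolar cycloaddition of a nitrile sulfide to an imine and so is the other.

The trifluoromethyl member and the difluoromethyl member have the same nitrile sulfide on the left-hand side: a chain of C7, N6 and S3, with a difluoromethyl group on C7, a triple bond C7-N6, a formal positive charge on N6 and a formal negative charge on S3. Beside it stands an imine in each member, with a methyl group on N1, a double bond N1-C2, and a hydrogen and a methylene group on C2. The right-hand side of each member is a single molecule, a five-membered ring of N1, C7, N6, S3 and C2 that carries no formal charges. Two bonds are new there, C7-N1 and S3-C2. C7-N6 is drawn as a double bond on the right-hand side, and N1-C2 drops to a single bond; no two atoms bonded on the left-hand side come apart. The one group that is changed stands on the methylene carbon: a trifluoromethyl group in the trifluoromethyl member, a difluoromethyl group in the difluoromethyl member. On both sides this group is further off from the atoms whose bonds change, with the methylene carbon between it and C2.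

At neither level is a structure relaxed again: reactants and products stand as optimised at B3LYP-D3(BJ)/def2-SVP; lower means further towards the negative; at 1.0 kcal/mol or less apart, two reaction energies are too close to call; for both members the reaction energy is taken between the separate, relaxed molecules of the two sides, right-hand side less left-hand side; only the level changes; the reaction energies stay electronic and in the gas phase.

Taken at B3LYP-D3(BJ)/def2-SVP, the reaction energy is -49.8 kcal/mol in the trifluoromethyl member's case and -50.9 kcal/mol in the difluoromethyl member's: a difference of 1.1 kcal/mol, and the difluoromethyl member lies lower.

At ωB97M-V/def2-TZVP, -55.2 kcal/mol is computed as the reaction energy of the trifluoromethyl member, -56.1 kcal/mol as that of the difluoromethyl member; with a difference of 0.9 kcal/mol no lower member is named.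

The difference, the difluoromethyl member's reaction energy less the trifluoromethyl member's, is what a formal exchange would cost or give: the difluoromethyl member's reaction forwards together with the trifluoromethyl member's backwards.

From B3LYP-D3(BJ)/def2-SVP to ωB97M-V/def2-TZVP, -5.4 kcal/mol is the shift of the trifluoromethyl member's reaction energy and -5.2 kcal/mol that of the difluoromethyl member's; the difference reads -1.1 kcal/mol at B3LYP-D3(BJ)/def2-SVP and -0.9 kcal/mol at ωB97M-V/def2-TZVP and so changes by 0.2 kcal/mol.

The count for this class covers 67 pairs built from 56 reactions: by size, reaction energies shift by 5.4 kcal/mol in the median and differences change by 0.7 kcal/mol; eight in ten differences change by no more than 1.4 kcal/mol; a lower member can be named at B3LYP-D3(BJ)/def2-SVP in 51 pairs: at ωB97M-V/def2-TZVP the same member is lower in 49, the other in none, and the call is too close in 2; that count includes this pair.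

If a further pair from the class is to be judged, no correction is applied: the difference at B3LYP-D3(BJ)/def2-SVP is taken over at ωB97M-V/def2-TZVP, and eight times out of ten that misses by 1.4 kcal/mol or less; the lower member stays the lower in 49 of 51 pairs that can be ranked; single reaction energies are shifted at least twice as much, 5.4 kcal/mol against 0.7 kcal/mol in the median; the 1.4 kcal/mol reflects how the differences scatter, not how accurate either level is.

For this pair the rule is off by 0.2 kcal/mol, a miss within the 1.4 kcal/mol that covers eight pairs in ten; the ranking that can be given at B3LYP-D3(BJ)/def2-SVP, with the difluoromethyl member lower, is too close to call at ωB97M-V/def2-TZVP.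

How often such an estimate holds was counted on some computed cases of the class; for further cases it may hold less often.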